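Study notes, one step. The forecaster could see the structures and the list of bonds that change, and it could see none of the calculation's numbers. The step as drawn is `C(Oc1ccc(C(O)=O)cc1)[C@@H:8]([CH2:1]Cc1ccc(cc1)C(C)(C)C)[O:7][C:5](=[O:6])C>>[OH:6][C:5](=[O:7])C.c1(ccc(C(C)(C)C)cc1)C/[CH:1]=[CH:8]/COc1ccc(C(=O)O)cc1`. The drawing shows a loss of acetic acid from an acetate.

Reading the drawing: in the reactant, C8 bears O7 of the acetate and the aryloxymethyl arm, and the neighbouring C1 bears H1. Across the arrow, O6-H1 forms, O7-C8 breaks and C1-H1 breaks. C5-O7 rises to a double bond, C5-O6 falls to a single bond, and C8-C1 turns into a double bond. The products are acetic acid and an alkene.

The forecaster pictured O6 reaching over to H1 while O7-C8 broke, all in one cyclic transition state. It reasoned that cleavage of O7-C8 would outpace the transfer of H1, so that C8 would carry positive character. The forecaster judged that a secondary C8 would help with that. It expected the aryloxymethyl group to work against that character by withdrawal, and the para-carboxy ring should add a little to the effect. The forecaster thought the ring beyond the methylene on C1 would give the new double bond no conjugative help. It expected a barrier slightly above that of a plain secondary acetate. The forecaster assumed that few rotors would freeze, so that the free energy barrier would lie close to the enthalpy barrier. For the geometry, it expected O7-C8 to be greatly stretched, and the withdrawing substituent should not shorten it much. It expected H1 to be in flight, with C1-H1 moderately stretched.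

Energies and geometries are those of OrbMol v2, a neural network potential. The potential was built to copy ωB97M-V with def2-TZVPD. A small network taught on like steps at the potential's target DFT level adjusted the electronic energies and left the geometries unchanged. Barriers count from the reactant-side minimum, as gas-phase free energy (Grimme's treatment of low modes, at 298 K and 1 atm).

For the height of the step, the calculation yields a barrier that comes to 40.5 kcal/mol. The blind forecast of 46.0 kcal/mol for the barrier came out 5.5 kcal/mol too high. The overall step comes with a reaction energy of 1.9 kcal/mol, between the minima at either end, the products lying together as one complex. One starting conformer stands behind the barrier.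

Now the bonds at the transition state. Bond orders are Wiberg's, from GFN2-xTB.

Take O7-C8. The reactant has O7-C8 of length 1.44 Å at the reactant end of the path. The optimised saddle point shows an O7-C8 distance of 2.08 Å. The forecast of 2.15 Å for O7-C8 ended up 0.07 Å too long.

Around the acetate carbon, the saddle point carries a bond order of 0.27 for O7-C8, a bond order of 1.44 for C5-O6 and a bond order of 1.46 for C5-O7. Between the two alkene carbons it has a bond order of 1.38 for C8-C1.

Then the bond that H1 gains. The transition state shows an O6-H1 separation of 1.40 Å at the transition state, with a bond order of 0.29 for O6-H1. The acetic acid in the product has O6-H1 at 0.97 Å at the path's product end.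

That leaves C1-H1, and the saddle point gives it a bond order of 0.50 for C1-H1 at the saddle. The reactant has C1-H1 of length 1.09 Å at the path's reactant end, and the computed saddle point has C1-H1 of length 1.26 Å at the saddle. The forecast of 1.30 Å for C1-H1 was 0.04 Å too long. The thermal terms come from the uncorrected potential.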